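On seeing the structures the forecaster thought of an aromatic five-membered ring with much to lose.

The step is drawn as `COC(=O)[c:9]1[n:3][n:7][n:2](-c2c(F)c(F)c(F)c(F)c2F)[n:4]1>>COC(=O)[C:9]#[N+:4][N-:2]c1c(F)c(F)c(F)c(F)c1F.[N:3]#[N:7]`. The step drawn here, read from left to right, is a loss of dinitrogen from a 2,5-disubstituted tetrazole to a nitrile imine. The ring holds one carbon, C9, and four nitrogens. Two bonds break in the drawing, C9-N3 and N2-N7. N3 and N7 leave as dinitrogen. C9, N4 and N2 stay joined in a chain, with the ester group on C9 and the pentafluorophenyl group on N2.

What should the barrier be made of? The forecaster reasoned that the ring would give up its aromatic stabilization, and that this would cost much energy even with dinitrogen departing. It pictured C9, N4 and N2 collapsing into a linear nitrile imine, and it argued that this dipole would be high in energy. The ester group on C9 should help a little, and the pentafluorophenyl group on N2 should give only modest stabilization. The forecaster concluded that the barrier would be set by these two costs.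

What should the transition state look like? The forecaster assumed that the step would be uphill in electronic energy. It inferred that the transition state would resemble the products, and it judged the transition state late. Both breaking bonds should then be stretched well beyond their reactant lengths. The forecaster reasoned that the carbon-nitrogen bond would be the weaker one (a mistake, as a nitrogen-nitrogen bond is generally the weaker of the two) and would involve the larger atom. On that reasoning, C9-N3 should stretch further than N2-N7.

Now the calculation, beginning with the two breaking bonds: how long are they at the transition state? The optimised ring starts from C9-N3 measuring 1.36 Å at the reactant end of the path and N2-N7 measuring 1.35 Å. The saddle point then has C9-N3 measuring 1.77 Å at the transition state. The forecast of 2.15 Å for C9-N3 came out 0.38 Å too long. The other breaking bond appears as N2-N7 measuring 2.35 Å. On this length, the forecast of 2.00 Å for N2-N7 came out 0.35 Å too short.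

The look of the transition state comes next. The charges are IAO charges and the bond orders are of Wiberg's kind, in the IAO basis, at B3LYP-D3(BJ)/def2-SVP. The two breaking bonds show C9-N3 with a bond order of 0.51 at the transition state and N2-N7 with a bond order of 0.20. This structure also carries C9-N4 with a bond order of 1.81 and N7-N3 with a bond order of 2.63. C9-N3 has covered 61% of the way to its product bond order, and N2-N7 has covered 83% of the way to its product bond order. On average the two breaking bonds stand at 72% of their change in bond order. The blind forecast that the transition state would be late holds: the transition state is late.

Which of the two breaking bonds moves sooner along the path? Along the path N2-N7 changes before C9-N3. The bond order of N2-N7 at the transition state, 0.20, is smaller than that of C9-N3, 0.51. The structure has a synchronicity of 0.85 at the transition state. The path runs in two stages through a single transition state, with no minimum between them. For charge, the path runs from 0.14 e on N2 at the reactant end of the path to -0.18 e on N2 at the transition state.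

What remains is the energy: how high is the climb from the ring? For what follows, energies are given in electronic energy at ωB97M-V/def2-TZVP//B3LYP-D3(BJ)/def2-SVP in the gas phase, unless something else is named, and a barrier is counted from the minimum at the reactant end of the path. For the whole step the calculation arrives at a 13.2 kcal/mol reaction energy in electronic energy between the minima at the two ends of the path at ωB97M-V/def2-TZVP//B3LYP-D3(BJ)/def2-SVP in the gas phase. On the geometries optimised at B3LYP-D3(BJ)/def2-SVP, the saddle point's and those of the minima on both sides, the barrier in electronic energy above the minimum at the reactant end of the path in the gas phase comes to 30.1 kcal/mol at B3LYP-D3(BJ)/def2-SVP, 36.4 kcal/mol at M06-2X/6-311+G(d,p), 36.8 kcal/mol at PBE0-D3(BJ)/def2-TZVP, 38.3 kcal/mol at ωB97X-D/6-311+G(d,p) and 39.3 kcal/mol at ωB97M-V/def2-TZVP. The blind forecast of 37.0 kcal/mol for the barrier in electronic energy above the minimum at the reactant end of the path at ωB97M-V/def2-TZVP//B3LYP-D3(BJ)/def2-SVP in the gas phase came out 2.3 kcal/mol too low.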